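How high is the barrier to carrying the indole past the bicyclic pyridone? On to the drawing. `[cH:2]1[c:3](-[c:8]2[c:7]3n([C@@H]([C@@H](OC)[S:6]3)C(O)=O)c(c[c:10]2[CH2:5]Oc2cccc3ccccc32)=O)[c:4]2[cH:1]cccc2n1C` The moving part is C8-C3, the single bond from C8 of the pyridone to C3 of the indole. No bond forms or breaks: this is the passage of two linked aromatic rings through a common plane. The pyridone ring shares an edge with a five-membered ring holding S6, and a naphthyloxy group hangs from the methylene on C10. A neural network potential named OrbMol v2 yielded both energies and geometries. Of the four atoms beside the axis, C10 bears a methylene carbon, C7 belongs to a fused ring, C2 bears a hydrogen and C4 belongs to a fused ring. At the top C7 faces C2 and C10 faces C4. A second flat form, C7 beside C4, was left out.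

The forecaster, holding only the drawing and the motion, first looked for the worst contact in the flat form named here, and picked the methylene on C10 pressing against H1, the peri hydrogen behind C4. That side was judged the tight one, with H1 pointing at the incoming group, and the forecaster pictured the methylene bending away while its oxygen substituent rotated out of the plane and left H5 to take the contact. The other edge, S6 against H2, seemed milder, as S6 sits in a five-membered ring whose outer angle opens away from C8, and H2 is splayed the same way by the five-membered ring of the indole. Attachment through a five-membered ring also held both indole neighbours further back than a six-membered aryl would, which pointed to a moderate barrier rather than a locking one. In-plane bending of C8-C3, some ring puckering and a little conjugation regained in the flat form were counted as further relief. For the start the forecaster pictured a strong twist short of perpendicular, with the rings keeping some overlap and the naphthyl group perhaps leaning over the indole, and then committed to a figure for that twist and for the barrier.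

Now the calculation, in path order. The potential was fitted to ωB97M-V with def2-TZVPD. Geometry first. At the top the twist of one ring against the other comes to 13°; it is about 65° at the outset and about 85° at the finish. At the top the dihedral angle C7-C8-C3-C4 comes to -171°. At the outset C8-C3 is 1.47 Å, at the top 1.50 Å, at the finish 1.48 Å. At the outset the angle C8-C3-C2 is 127°, at the top 120°, at the finish 128°. Then the contacts. On the edge where C7 faces C2, the closest contact at the top is S6···H2 at 2.40 Å. At the top, where C10 meets C4, H5···H1 is down to 1.87 Å. The guess for the twist at the start, 62°, lay about 3° too narrow. The scale is gas-phase electronic energy, from the starting minimum. The path crosses a 21.6 kcal/mol barrier. The path was traced from a single initial conformer. The end minus the start comes to 0.1 kcal/mol, and the two count as level. On the barrier the forecaster gave 14.0 kcal/mol, which is 7.6 kcal/mol too low.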